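In `C[C:6]1=[C:2](c2cccnc2)[CH2:9][C:8](=O)[O:7][CH2:5]1>>C[C:6]([C:2](c1cccnc1)=[CH2:9])=[CH2:5].O=[C:8]=[O:7]`, the bonds to be broken are C9-C8 and C5-O7.

The step drawn here, read from left to right, is a retro-hetero-Diels-Alder loss of carbon dioxide from a 3,6-dihydro-2-pyranone to a diene.

What is the molecule on the left? It is `CC1=C(c2cccnc2)CC(=O)OC1`, a cyclic ester whose six-membered ring holds five carbons and one oxygen.

How is that ring joined? From the carbonyl carbon C8 the path runs to the ring oxygen O7, then to C5, C6, C2 and C9, and from C9 back to C8. The ring double bond lies between C6 and C2.

What stands on the right? There are two separate molecules. One is the open-chain diene `[CH2:5]=[C:6](C)[C:2](=[CH2:9])c1cccnc1`, whose four-carbon backbone runs C5, C6, C2, C9. The other is carbon dioxide, `O=[C:8]=[O:7]`, built from C8, O7 and the carbonyl oxygen.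

Which bonds are new on the product side? C9-C2 rises to a double bond. C6-C5 rises to a double bond. O7-C8 rises to a double bond. C2-C6 drops to a single bond.

What sits at the reacting atoms? C6 carries a methyl group. C2 carries a pyridine ring, joined through a ring carbon separated from the ring nitrogen by one further carbon. C5 and C9 each carry two hydrogens.

Only the level of the energy changes: the geometries are those of B3LYP-D3(BJ)/def2-SVP; a reaction energy is the difference between the separate, relaxed molecules of the two sides; all energies are electronic energies in the gas phase.

The reaction energy of this step is 0.1 kcal/mol at B3LYP/def2-SVP, 4.2 kcal/mol at B3LYP-D3(BJ)/def2-SVP; that is a shift of +4.1 kcal/mol.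

Within the class, over 492 counted steps, the shift has a median of +4.3 kcal/mol, eight of ten from +3.6 kcal/mol to +5.9 kcal/mol; among those counted, this step lies inside that span.

For a further step in this class, its reaction energy at B3LYP/def2-SVP plus 4.3 kcal/mol stands for the one at B3LYP-D3(BJ)/def2-SVP, give or take 1.6 kcal/mol (how far the span above reaches from its median); the margin tells how well the one level can stand in for the other in this class, not how accurate either is.

On this step: 0.1 kcal/mol plus 4.3 kcal/mol gives 4.4 kcal/mol; the calculation at B3LYP-D3(BJ)/def2-SVP has 4.2 kcal/mol; the difference, 0.2 kcal/mol, is inside the margin.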